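The cyclopentyl member is drawn as `C1CCC([C:8]([CH:1]=[C:7]=[O:2])=[O:9])C1.C[C:5]#[CH:3]>>C[c:5]1[c:7](=[O:2])[cH:1][c:8](C2CCCC2)[o:9][cH:3]1`, and the methoxymethyl member as `COC[C:8](=[O:9])[CH:1]=[C:7]=[O:2].C[C:5]#[CH:3]>>COC[c:8]1[o:9][cH:3][c:5](C)[c:7](=[O:2])[cH:1]1`.

Taken from left to right as drawn, the one reaction is a [4+2] cycloaddition of an alpha-oxoketene with an alkyne to a 4H-pyran-4-one and so is the other.

Both members have the same alkyne on the left-hand side, with the triple bond C3-C5 and a methyl group on C5. Both also have the same reacting chain in the alpha-oxoketene: O9 is double-bonded to C8, C8 is joined to C1, C1 is double-bonded to C7, and C7 is double-bonded to O2. The right-hand side of each reaction holds one molecule, with a six-membered ring of O9, C3, C5, C7, C1 and C8 and with O2 as a carbonyl oxygen outside the ring on C7. That side has two bonds that the left-hand side lacks, the new bonds O9-C3 and C7-C5, which close the ring. No connection between two atoms is lost outright. O9-C8 drops to a single bond, C1-C7 drops to a single bond, C8-C1 rises to a double bond, and C3-C5, triple on the left, is double on the right. The one group that is changed stands on C8: a cyclopentyl ring, bonded through one ring carbon, in the cyclopentyl member, and a methoxymethyl group, bonded through its methylene carbon, in the methoxymethyl member. On the left-hand side this group sits on the carbonyl carbon, an atom whose bonds change. On the right-hand side it sits on that same atom, now a ring carbon between O9 and C1 and next to O9, one end of the new bond O9-C3.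

One definition serves both members: right-hand side less left-hand side, taken between the separate, relaxed molecules of the two sides; what is compared throughout is the electronic reaction energy at B3LYP-D3(BJ)/def2-SVP; in the solvent model no structure is relaxed again: reactants and products stand as optimised in the gas phase; which member has the lower, that is the more negative, reaction energy is said only for differences above 1.0 kcal/mol.

The reaction energies in the gas phase are -62.3 kcal/mol (the cyclopentyl member) and -58.6 kcal/mol (the methoxymethyl member); the difference comes to 3.7 kcal/mol, and the lower value belongs to the cyclopentyl member.

In a conductor-like polarizable continuum model of acetonitrile the reaction energy of the cyclopentyl member is -61.3 kcal/mol and that of the methoxymethyl member -57.4 kcal/mol; the difference comes to 3.9 kcal/mol, and the lower value belongs to the cyclopentyl member.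

The difference, the methoxymethyl member's reaction energy less the cyclopentyl member's, is what a formal exchange would cost or give: the methoxymethyl member's reaction forwards together with the cyclopentyl member's backwards.

On going from the gas phase to the conductor-like model of acetonitrile the reaction energy of the cyclopentyl member shifts by +1.0 kcal/mol, the one of the methoxymethyl member by +1.2 kcal/mol: the difference goes from +3.7 kcal/mol to +3.9 kcal/mol, a change of 0.2 kcal/mol.

In this class, where 333 pairs of 229 reactions are counted, one reaction energy shifts by 0.9 kcal/mol and a pair's difference by 0.4 kcal/mol (median sizes); in eight pairs out of ten the difference changes by 1.1 kcal/mol at most; a lower member can be named in the gas phase in 217 pairs: in the conductor-like model of acetonitrile the same member is lower in 196, the other in 1, and the call is too close in 20; this pair is part of that count.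

On a further pair from this class, the difference in the gas phase is kept as the estimate in the conductor-like model of acetonitrile, with 1.1 kcal/mol either way covering eight cases out of ten; the ranking is kept in 196 of 217 ranked pairs; one reaction energy alone shifts by 0.9 kcal/mol in the median, at least double the 0.4 kcal/mol of a difference; what is measured is the change of medium, not the error of the continuum model.

This pair: a change of 0.2 kcal/mol in the difference, within the 1.1 kcal/mol that covers eight pairs in ten; and the cyclopentyl member keeps the lower reaction energy from the gas phase to the conductor-like model of acetonitrile.

How often such an estimate holds was counted on some computed cases of the class; for further cases it may hold less often.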